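`NC[CH:4](O)[N+:8]#[C-:6]`

The bond to be made is C4-C6 and the bond to be broken is C4-N8, in the reaction `NC[CH:4](O)[N+:8]#[C-:6]>>NC[CH:4](O)[C:6]#[N:8]`. What changes in this step is this: a carbon-carbon bond forms and a carbon-nitrogen bond breaks; the class of this step holds steps that start from one molecule, taken from a public data set and computed anew, that share one pattern of such changes with it. The class takes in which changing bonds share an atom and leaves out all else in a structure; in size the members go up to 10 non-hydrogen atoms. The reactant is a neutral, open-chain isocyanide built on a two-carbon chain. C4 carries four different substituents: a hydroxyl group, one hydrogen, an aminomethyl group and the isocyano group, which is attached through N8. The aminomethyl group is a methylene carbon bearing a primary amino group. N8 bears a formal positive charge and is joined by a triple bond to the terminal atom C6, which bears a formal negative charge. In the reactant, C6 stands two bonds away from C4, with N8 between them. C4 is the atom shared by the two changing bonds, and C6 is the atom that receives the new bond. The product is the isomeric nitrile. In it, the new C4-C6 bond attaches the cyano group to C4 through carbon, N8 is the terminal atom, and neither C6 nor N8 carries a formal charge. In this class one molecule passes through the saddle point; level, geometries and harmonic frequencies: B3LYP-D3(BJ)/def2-SVP, gas phase; both barriers count from the minimum at the reactant end of the path. No vibration is ever at rest; what all of them keep at absolute zero is the zero-point energy, and its change enters the barrier. This step's barrier: 37.7 kcal/mol in electronic energy, 36.2 kcal/mol with zero-point energy; the correction is -1.5 kcal/mol. The class is counted over 135 steps: their median correction is -1.7 kcal/mol, and four in five of them fall between -2.8 kcal/mol and -1.0 kcal/mol; the step told here lies inside that range. On a further step of the class take 1.7 kcal/mol off the electronic barrier and keep a margin of 1.1 kcal/mol: that held in at least four of five counted steps. On this step the rule predicts 36.0 kcal/mol, the calculation finds 36.2 kcal/mol, 0.2 kcal/mol away, inside the margin.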